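`O=c1[nH]c2ccccc2n1C1CCN(CC[CH2:9][C@:3]2([c:8]3ccc(Cl)c(Cl)c3)[CH2:2][N:10]([C:5](c3ccccc3)=[O:4])[CH2:1][CH2:6][CH2:7]2)CC1`

The ring that moves is the piperidine C1-C6-C7-C3-C2-N10, and here it is in the whole molecule: `O=c1[nH]c2ccccc2n1C1CCN(CC[CH2:9][C@:3]2([c:8]3ccc(Cl)c(Cl)c3)[CH2:2][N:10]([C:5](c3ccccc3)=[O:4])[CH2:1][CH2:6][CH2:7]2)CC1`

Start at C3, the fully substituted carbon of that ring. It holds the chain that begins at C9 and runs out to a second piperidine, which carries a benzimidazolone at its far end. It also holds the dichlorophenyl ring, attached through C8. Across the ring, N10 joins C1, C2 and C5, and C5 with O4 is the carbonyl of the benzoyl group. No bond forms or breaks: this is a piperidine ring passing out of its chair. In the chair, C9 on C3 is axial and C8 on C3 is equatorial. The path starts from this chair, which need not be the lower one. A chair lies at the start and a boat-like form at the end. Behind both geometries and energies stands a neural network potential, OrbMol v2.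

A forecaster, given the drawing and the motion alone, reasoned outward from the ordinary cyclohexane ring. The forecaster took N10 as nearly planar, which left the ring already somewhat flattened at that end and was thought to trim both the barrier and the cost of the twisted form. C3 seemed to pull in opposing directions, for the axial chain at C9 pressed on an axial hydrogen across the ring, and twisting swung the chain outward and released part of that strain. Yet the dichlorophenyl ring and the chain had to pass through eclipsed arrangements with C2 and C7, a costly passage at a fully substituted carbon, and the forecaster judged that the transition region would not become much easier overall. The benzoyl group was pictured as staying roughly twisted out of the amide plane with only small adjustments, while the aryl ring turned aside and the long chain relaxed away from the ring. The forecaster then took a little off the cyclohexane values for both the barrier and the twisted form.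

Now the calculation. The potential aims to copy ωB97M-V with def2-TZVPD. The path runs from the chair over a saddle point and down into the boat-like form. Gas-phase electronic energy is meant, measured from the starting minimum, except where stated. The ring faces a barrier of 9.4 kcal/mol in electronic energy. The barrier rests on a single starting conformer. On the barrier in electronic energy the forecaster named 9.5 kcal/mol, which is 0.1 kcal/mol too high. The same path carries 9.5 kcal/mol as the free energy of activation at 298 K (low modes after Grimme). Counted from the start, the final form is 5.6 kcal/mol higher in electronic energy. The guess of 4.2 kcal/mol for end minus start in electronic energy turned out 1.4 kcal/mol too low. In free energy at 298 K the end lies at 5.6 kcal/mol against the start. The final form sits behind a return barrier of 3.8 kcal/mol in electronic energy. The ring's puckering amplitude is 0.56 Å in the chair, 0.59 Å at the transition state and 0.75 Å in the boat-like form. Turning to the amide, at the transition state the tilt about C5-N10, counted from flat, comes to about 0°. This is the first leg of a ring inversion; the way on to the other chair was not computed.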